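In `C[O:6][C:9]Cl` the carbon C9 carries two groups: the methoxy oxygen O6 and a chlorine. In `C[SiH:4](C)c1cccc(F)c1` the silicon Si4 carries four: two methyl groups, a benzene ring with a fluorine meta to the silicon, and the hydrogen H4. The labelled reaction is `C[O:6][C:9]Cl.C[SiH:4](C)c1cccc(F)c1>>C[O:6][C@@H:9](Cl)[Si:4](C)(C)c1cccc(F)c1`. Two bonds form, C9-Si4 and C9-H4, and one breaks, Si4-H4. The methoxy group and the chlorine stay on C9, which carries four different groups in the product: O6, the chlorine, Si4 and the former H4. The two methyl groups and the ring stay on Si4. H4 thus changes partner from Si4 to C9, and Si4 becomes bonded to that same carbon. The step drawn here, read from left to right, is an insertion of a singlet carbene into the Si-H bond of a hydrosilane. The saddle point of this step and the minima on both sides were optimised at B3LYP-D3(BJ)/def2-SVP, and each further level is a single point on those geometries. How high is the barrier of the step, and what reaction energy belongs to it? How far do these numbers differ from level to level? The setting, unless another is named: electronic energy, B3LYP-D3(BJ)/def2-SVP, the gas phase, with a barrier measured from the separated molecules. The step has a barrier of 4.8 kcal/mol above the separated molecules, in electronic energy at B3LYP-D3(BJ)/def2-SVP in the gas phase. For the whole step the calculation finds a -67.1 kcal/mol reaction energy between the separate, relaxed molecules of the two sides, in electronic energy at B3LYP-D3(BJ)/def2-SVP in the gas phase. What barrier does another functional give in the same basis set? The next level is PBE0-D3(BJ)/def2-SVP. The reaction energy comes out as a -71.7 kcal/mol reaction energy between the separate, relaxed molecules of the two sides, in electronic energy at PBE0-D3(BJ)/def2-SVP//B3LYP-D3(BJ)/def2-SVP in the gas phase. With B3LYP-D3(BJ)/def2-SVP as the reference, PBE0-D3(BJ)/def2-SVP//B3LYP-D3(BJ)/def2-SVP gives a barrier, counted from the separated molecules, that is 3.4 kcal/mol lower, in electronic energy in the gas phase. The step there has a barrier of 1.4 kcal/mol above the separated molecules, in electronic energy at PBE0-D3(BJ)/def2-SVP//B3LYP-D3(BJ)/def2-SVP in the gas phase. The same saddle point also carries a barrier of 7.0 kcal/mol above the complex of the two partners, in electronic energy at PBE0-D3(BJ)/def2-SVP//B3LYP-D3(BJ)/def2-SVP in the gas phase. One caution: in a basis of this size each partner borrows the other's basis functions once the two are close, which lowers the complex and the transition state by a few kcal/mol against the separated molecules (basis-set superposition). What barrier does another basis set give with that same functional? The saddle point here carries a barrier of 2.9 kcal/mol above the separated molecules, in electronic energy at PBE0-D3(BJ)/def2-TZVP//B3LYP-D3(BJ)/def2-SVP in the gas phase. With B3LYP-D3(BJ)/def2-SVP as the reference, PBE0-D3(BJ)/def2-TZVP//B3LYP-D3(BJ)/def2-SVP gives a barrier, counted from the separated molecules, that is 1.9 kcal/mol lower, in electronic energy in the gas phase. For the whole step there stands a -67.1 kcal/mol reaction energy between the separate, relaxed molecules of the two sides, in electronic energy at PBE0-D3(BJ)/def2-TZVP//B3LYP-D3(BJ)/def2-SVP in the gas phase.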